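I start with what is drawn. `O=[S:9]1(=O)[CH2:5][CH:2]=[CH:6][C@H:8]1c1ccc(Br)cc1` and `O=[S:9]1(=O)[CH2:5][CH:2]=[CH:6][C@H:8]1C1CCCC1` are both five-membered rings. Each ring holds one sulfur atom with two oxygens on it, four carbons and one carbon-carbon double bond. S9 is the sulfur. It is bonded to C5 and to C8. C5 is a plain methylene and carries no group. C8 carries one hydrogen and the group that varies: a 4-bromophenyl group in one member, a cyclopentyl group in the other. C2 and C6 are the two doubly bonded carbons between them.

The 4-bromophenyl step, written out, is `O=[S:9]1(=O)[CH2:5][CH:2]=[CH:6][C@H:8]1c1ccc(Br)cc1>>O=[S:9]=O.Brc1ccc(/[CH:8]=[CH:6]/[CH:2]=[CH2:5])cc1`. I read off what must happen. C5-S9 breaks and C8-S9 breaks. Sulfur dioxide leaves. C5-C2 rises to a double bond, C6-C8 rises to a double bond, and C2-C6 drops to a single bond. I commit to where the change sits: directly on C8, an atom that loses a bond.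

The forecaster reasoned that C8 would take on planar character at the transition state. It expected an aryl group there to conjugate with the forming pi system. The forecaster thought that this benefit would be felt already at the transition state. A cyclopentyl group should offer no comparable stabilization. The remote bromine should not cancel the benefit of the arene. The forecaster concluded that the 4-bromophenyl member would have the lower barrier. It expected only part of the product conjugation to be realized at the transition state, and that would limit the gap.

Energies are given in electronic energy at ωB97M-V/def2-TZVP//B3LYP-D3(BJ)/def2-SVP in the gas phase, unless something else is named, and a barrier is counted from the reactant at its lowest located minimum. The blind forecast that the 4-bromophenyl member would have the lower barrier holds: the barrier in electronic energy above the reactant at its lowest located minimum at ωB97M-V/def2-TZVP//B3LYP-D3(BJ)/def2-SVP in the gas phase for the 4-bromophenyl member, 29.4 kcal/mol, is lower than that for the cyclopentyl member, 30.9 kcal/mol. On the size of the gap, the blind forecast of 2.5 kcal/mol for the gap by which the 4-bromophenyl member would lie below the other, both barriers taken in electronic energy above the reactant at its lowest located minimum at ωB97M-V/def2-TZVP//B3LYP-D3(BJ)/def2-SVP in the gas phase, came out 1.0 kcal/mol too large, which counts as a hit. Read from the 4-bromophenyl member to the cyclopentyl member, the barrier in electronic energy above the reactant at its lowest located minimum at ωB97M-V/def2-TZVP//B3LYP-D3(BJ)/def2-SVP in the gas phase of the cyclopentyl member lies 1.5 kcal/mol above that of the 4-bromophenyl member.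

I move to the transition states and take one bond at a time. The bond orders are of Wiberg's kind, in the IAO basis, at B3LYP-D3(BJ)/def2-SVP. I begin with C8-S9, the bond at the carbon that carries the group. The two members are about the same in the mean share of their change in bond order that the two breaking bonds have made and the share of its change in bond order that C8-S9 has made, all at the transition state. Within the cyclopentyl member, C8-S9 and C5-S9 are about equally far along at the transition state of the cyclopentyl member. Then I turn to C5-S9, the bond from S9 to the plain methylene. The share of its change in bond order that C5-S9 has made at the transition state of the cyclopentyl member, 55%, is larger than that at the transition state of the 4-bromophenyl member, 46%. How evenly do the two carbon-sulfur bonds break? The synchronicity at the transition state of the cyclopentyl member, 0.98, is larger than that at the transition state of the 4-bromophenyl member, 0.85. Where on the path does the saddle point sit? The transition state is central in both members. Where does the step end? The reaction energy in electronic energy between the separate, relaxed molecules of the two sides at ωB97M-V/def2-TZVP//B3LYP-D3(BJ)/def2-SVP in the gas phase for the 4-bromophenyl member, 13.6 kcal/mol, is lower than that for the cyclopentyl member, 16.2 kcal/mol. One more pair of barriers remains. The barrier in electronic energy above the reactant at its lowest located minimum at B3LYP-D3(BJ)/def2-SVP in the gas phase for the 4-bromophenyl member, 15.7 kcal/mol, is lower than that for the cyclopentyl member, 18.2 kcal/mol.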